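Two bonds have to be made in `COC(=O)C[N:9]=[N+:4]=[N-:3].C[C:1](C)=[CH2:8]>>COC(=O)C[N:9]1[N:4]=[N:3][C:1](C)(C)[CH2:8]1`: N9-C8 and N3-C1. N9-N4 drops to a single bond, and C8-C1 drops to a single bond as well. The new ring holds five atoms, N9, N4, N3, C1 and C8. C1 carries two methyl groups, C8 is the methylene end of the alkene, and N9 keeps its side chain with the ester group. The step drawn here, read from left to right, is a 1,3-dipolar cycloaddition of an azide to an alkene.

How high is the barrier of this step, from which starting point is it counted, and what becomes of the number when the level of theory or the medium changes?

The height comes first, and it needs a convention: here the level is ωB97M-V/def2-TZVP//B3LYP-D3(BJ)/def2-SVP in the gas phase, energies are told in electronic energy and a barrier is measured from the separated molecules, save where something else is named. The step then carries a 20.9 kcal/mol barrier at ωB97M-V/def2-TZVP//B3LYP-D3(BJ)/def2-SVP in the gas phase, in electronic energy, above the separated molecules.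

From which other start can the climb be counted? The two partners also form a complex, a minimum of its own at the reactant end of the path. Counted from there, the same saddle point carries a 25.5 kcal/mol barrier at ωB97M-V/def2-TZVP//B3LYP-D3(BJ)/def2-SVP in the gas phase, in electronic energy, above the complex of the two partners. How far apart do the two zeros lie at the level of the geometries? Counted from the complex of the two partners the barrier in electronic energy at B3LYP-D3(BJ)/def2-SVP in the gas phase is 6.9 kcal/mol higher than counted from the separated molecules. One caution: in a basis of this size each partner borrows the other's basis functions once the two are close, which lowers the complex and the transition state by a few kcal/mol against the separated molecules (basis-set superposition).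

The structures can stay as they are while the energy is worked out anew. What do the other levels give for them? On the geometries optimised at B3LYP-D3(BJ)/def2-SVP, the saddle point's and those of the minima on both sides, the barrier in electronic energy above the separated molecules in the gas phase comes to 14.2 kcal/mol at B3LYP-D3(BJ)/def2-SVP, 14.4 kcal/mol at PBE0-D3(BJ)/def2-SVP, 18.6 kcal/mol at ωB97X-D/def2-SVP, 23.1 kcal/mol at ωB97X-D/def2-TZVP and 20.9 kcal/mol at ωB97M-V/def2-TZVP.

Each of these can also be held against the level of the geometries. For the first pair, from B3LYP-D3(BJ)/def2-SVP to PBE0-D3(BJ)/def2-SVP//B3LYP-D3(BJ)/def2-SVP the barrier, counted from the separated molecules, moves by 0.2 kcal/mol: the two values count as about the same; both barriers are in electronic energy in the gas phase. The next comparison runs as follows: from B3LYP-D3(BJ)/def2-SVP to ωB97X-D/def2-SVP//B3LYP-D3(BJ)/def2-SVP the barrier, counted from the separated molecules, rises by 4.4 kcal/mol; both barriers are in electronic energy in the gas phase. With the triple-zeta basis on that functional, from B3LYP-D3(BJ)/def2-SVP to ωB97X-D/def2-TZVP//B3LYP-D3(BJ)/def2-SVP the barrier, counted from the separated molecules, rises by 8.9 kcal/mol; both barriers are in electronic energy in the gas phase.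

What remains is the medium, with two continuum models for each of two solvents. The polar solvent comes up in the calculation like this: the barrier, counted from the separated molecules, rises by 1.6 kcal/mol on the way from the gas phase into a conductor-like polarizable continuum model of acetonitrile, at B3LYP-D3(BJ)/def2-SVP, in electronic energy. With the second model, the barrier, counted from the separated molecules, moves by 0.5 kcal/mol on the way from the gas phase into the SMD (solvation model based on density) continuum model of acetonitrile, at B3LYP-D3(BJ)/def2-SVP, in electronic energy: the two values count as about the same. The other solvent gets the same treatment: the barrier, counted from the separated molecules, moves by 0.9 kcal/mol on the way from the gas phase into a conductor-like polarizable continuum model of toluene, at B3LYP-D3(BJ)/def2-SVP, in electronic energy: the two values count as about the same. With its second model, the barrier, counted from the separated molecules, moves by 0.2 kcal/mol on the way from the gas phase into the SMD (solvation model based on density) continuum model of toluene, at B3LYP-D3(BJ)/def2-SVP, in electronic energy: the two values count as about the same.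

Where does the step lead? The path ends with a -23.2 kcal/mol reaction energy at B3LYP-D3(BJ)/def2-SVP in the gas phase, in electronic energy, between the minima at the two ends of the path. The same minima show a -28.2 kcal/mol reaction energy at ωB97M-V/def2-TZVP//B3LYP-D3(BJ)/def2-SVP in the gas phase, in electronic energy, between the minima at the two ends of the path.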